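`[H]/[N:1]=[CH:8]\N.O=[CH:4][NH2:7]`

Student: If the hydrogen on C4 of `[NH2:7][CH:4]=O` is replaced by a hydroxy group, what happens to its reaction with `[H]/[N:1]=[CH:8]\N`?

Tutor: Begin with what stays the same. Both reactions start from `[H]/[N:1]=[CH:8]\N`, and in both the second molecule offers a carbon, C4, that holds a carbonyl oxygen and the nitrogen N7. The bond changes are shared as well: C8-N7 forms, N1-C4 forms, C4-N7 breaks, and C8-N1 drops to a single bond. The reacting atoms C8, N1, C4 and N7 form a ring of four atoms at the transition state in both reactions. Written out with labels, the hydroxy member is `[H]/[N:1]=[CH:8]\N.O=[C:4](O)[NH2:7]>>N[CH:8]([NH:1][C:4](=O)O)[NH2:7]` and the hydrogen member is `[H]/[N:1]=[CH:8]\N.O=[CH:4][NH2:7]>>N[CH:8]([NH:1][CH:4]=O)[NH2:7]`.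

What differs is one group on C4: `[NH2:7][C:4](=O)O` bears a hydroxy group there, and `[NH2:7][CH:4]=O` bears a hydrogen. C4 is itself a reacting atom, with one bond forming at it and another breaking. Several things are open. How high is the barrier in each member? How far have the two bonds at C4 come at each transition state? Does the bond forming at C8 respond at all? Where does each reaction end?

Take the barrier. The level is ωB97M-V/def2-TZVP//B3LYP-D3(BJ)/def2-SVP in the gas phase and the energies are given in electronic energy, unless something else is named; a barrier is counted from the complex of the two partners. In the calculation, going from the hydrogen member to the hydroxy member raises the barrier in electronic energy above the complex of the two partners at ωB97M-V/def2-TZVP//B3LYP-D3(BJ)/def2-SVP in the gas phase by 5.4 kcal/mol, from 51.8 kcal/mol to 57.2 kcal/mol.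

Now look at each transition state, one bond at a time, beginning at C4, where the group stands. For the bond that forms there, N1-C4 at the transition state of the hydrogen member, 1.60 Å, and that bond at the transition state of the hydroxy member, 1.58 Å, are about the same. To follow the change in bonding, note that the bond orders are of Wiberg's kind, in the IAO basis, at B3LYP-D3(BJ)/def2-SVP. The share of its change in bond order that N1-C4 has made at the transition state of the hydrogen member, 61%, and that at the transition state of the hydroxy member, 64%, are about the same.

The other bond at C4 is the one that breaks. Here N7-C4 at the transition state of the hydrogen member, 1.63 Å, and C4-N7 at the transition state of the hydroxy member, 1.61 Å, are about the same. Its progress comes member by member: C4-N7 has covered 40% of the way to its product bond order at the transition state of the hydroxy member, and N7-C4 has covered 45% of the way to its product bond order at the transition state of the hydrogen member.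

Then turn to the bond that forms at C8, the carbon that carries no varied group. C8-N7 at the transition state of the hydrogen member, 1.93 Å, and that bond at the transition state of the hydroxy member, 1.92 Å, are about the same. The share of its change in bond order that C8-N7 has made at the transition state of the hydrogen member, 45%, and that at the transition state of the hydroxy member, 46%, are about the same.

How do the bonds stand against each other within one transition state? At the transition state of the hydroxy member, C8-N7 is less advanced than N1-C4, and at the transition state of the hydroxy member, N1-C4 is further along than C4-N7. At the transition state of the hydrogen member, C8-N7 is less advanced than N1-C4, and at the transition state of the hydrogen member, N7-C4 is less advanced than N1-C4. Of the remaining pair, at the transition state of the hydrogen member, N7-C4 and C8-N7 are about equally far along.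

Along the path, the transition state is central in both members. Then comes the end of the path: in the calculation, the reaction energy in electronic energy between the minima at the two ends of the path at ωB97M-V/def2-TZVP//B3LYP-D3(BJ)/def2-SVP in the gas phase for the hydroxy member, 5.9 kcal/mol, is higher than that for the hydrogen member, -0.4 kcal/mol.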